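`FC(F)[C:1]1=[CH:7]CCCC1.C[C:10](=[O:3])[O:8][OH:4]`

Notes to self: one saddle point, several numbers for its barrier.

The first molecule is a six-membered ring with one double bond. C1, at one end of that double bond, carries a difluoromethyl group and a ring methylene. C7, at the other end, carries one hydrogen and a ring methylene. In the second molecule O4 holds H4 and is tied to O8. O8 is tied to C10, which also carries a methyl group and the carbonyl oxygen O3. The step as drawn: `FC(F)[C:1]1=[CH:7]CCCC1.C[C:10](=[O:3])[O:8][OH:4]>>FC(F)[C@:1]12CCCC[C@H:7]1[O:4]2.C[C:10]([OH:3])=[O:8]`

The step drawn here, read from left to right, is an epoxidation of an alkene by a peracid (the Prilezhaev reaction).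

Reading the drawing, C1-O4 and C7-O4 form, and O4 ends up bridging C1 and C7. H4-O3 forms, while O4-H4 and O4-O8 break. C1-C7 drops to a single bond. O8-C10 rises to a double bond, and C10-O3 drops to a single bond.

What is open? How high is the barrier of this step? Which kind of energy does that figure belong to, and where does the count begin? How far does the figure move when either of those choices changes?

Unless something else is named, an energy here is an electronic energy at ωB97M-V/def2-TZVP on geometries from B3LYP-D3(BJ)/def2-SVP in the gas phase and a barrier is counted from the separated molecules.

Start with bare electronic energy: the calculation finds a 23.2 kcal/mol barrier at ωB97M-V/def2-TZVP//B3LYP-D3(BJ)/def2-SVP in the gas phase, in electronic energy, above the separated molecules.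

Zero-point energy is the vibrational energy that a molecule keeps even in its lowest vibrational state, present at every minimum and every saddle point.

With zero-point energy included, the step has a 22.9 kcal/mol barrier at ωB97M-V/def2-TZVP//B3LYP-D3(BJ)/def2-SVP in the gas phase, in electronic energy with zero-point energy, above the separated molecules.

Enthalpy comes next, with a 22.9 kcal/mol barrier at ωB97M-V/def2-TZVP//B3LYP-D3(BJ)/def2-SVP in the gas phase, in enthalpy, above the separated molecules.

Now free energy, in its harmonic form: the saddle point carries a 34.6 kcal/mol barrier at ωB97M-V/def2-TZVP//B3LYP-D3(BJ)/def2-SVP in the gas phase, in free energy (harmonic, 1 atm), above the separated molecules.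

Treating the low modes after Grimme gives a 35.8 kcal/mol barrier at ωB97M-V/def2-TZVP//B3LYP-D3(BJ)/def2-SVP in the gas phase, in free energy (low modes after Grimme, 1 atm), above the separated molecules.

What does the standard state do to these two? The harmonic form comes out as a 32.7 kcal/mol barrier at ωB97M-V/def2-TZVP//B3LYP-D3(BJ)/def2-SVP in the gas phase, in free energy (harmonic, 1 M), above the separated molecules, and the Grimme form as a 33.9 kcal/mol barrier at ωB97M-V/def2-TZVP//B3LYP-D3(BJ)/def2-SVP in the gas phase, in free energy (low modes after Grimme, 1 M), above the separated molecules.

Now the zero. Two partners offer two starting points: the separated molecules, and the complex they form at the reactant end of the path.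

Starting from the complex, the step has a 27.5 kcal/mol barrier at ωB97M-V/def2-TZVP//B3LYP-D3(BJ)/def2-SVP in the gas phase, in electronic energy, above the complex of the two partners.

In free energy from that same complex, the harmonic form carries a 28.3 kcal/mol barrier at ωB97M-V/def2-TZVP//B3LYP-D3(BJ)/def2-SVP in the gas phase, in free energy (harmonic, 1 atm), above the complex of the two partners.

With the Grimme treatment, the figure is a 27.5 kcal/mol barrier at ωB97M-V/def2-TZVP//B3LYP-D3(BJ)/def2-SVP in the gas phase, in free energy (low modes after Grimme, 1 M), above the complex of the two partners.

How far apart do the two zeros lie with the smaller basis?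

Counted from the complex of the two partners the barrier in electronic energy at B3LYP-D3(BJ)/def2-SVP in the gas phase is 7.6 kcal/mol higher than counted from the separated molecules. The depth of the complex is no sharp number here: in a double-zeta basis close partners borrow each other's basis functions, and that lowers both the complex and the transition state by a few kcal/mol against the separated molecules.

Where does the step lead?

The step has a reaction energy of -56.8 kcal/mol at B3LYP-D3(BJ)/def2-SVP in the gas phase, in electronic energy, between the minima at the two ends of the path.

It has a reaction energy of -56.3 kcal/mol at ωB97M-V/def2-TZVP//B3LYP-D3(BJ)/def2-SVP in the gas phase, in electronic energy, between the minima at the two ends of the path.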